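`C=[C:1]1[O:5][C:7](=O)[C@:2]1(C)C(=O)N(C)C`

Take C2-C1 and C7-O5 in `C=[C:1]1[O:5][C:7](=O)[C@:2]1(C)C(=O)N(C)C>>C=[C:1]=[O:5].CN(C)C(=O)[C:2](C)=[C:7]=O`: what becomes of these two bonds?

As drawn, from left to right, this step is a [2+2] cycloreversion of a 4-alkylidene beta-lactone to two ketenes.

What is the reactant? `C=[C:1]1[O:5][C:7](=O)[C@:2]1(C)C(=O)N(C)C` is a four-membered ring of C1, O5, C7 and C2. C1 carries an exocyclic methylene group through a double bond. C7 carries a carbonyl oxygen. C2 is a stereocentre and carries a methyl group and a dimethylamide group, whose carbonyl carbon is the atom bonded to C2.

Which ring bonds are gone on the product side? C2-C1 breaks and C7-O5 breaks, on opposite sides of the ring.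

What takes their place? O5-C1 rises to a double bond. C2-C7 rises to a double bond.

What are the products? C1 and O5 end up in one molecule, C2 and C7 in the other. One is `C=[C:1]=[O:5]`, in which C1 stands between the methylene carbon and O5, with a double bond to each. The other is `CN(C)C(=O)[C:2](C)=[C:7]=O`, in which C7 stands between C2 and its carbonyl oxygen, again with a double bond to each. C2 in this ketene is no stereocentre.

A reaction energy is the difference between the separate, relaxed molecules of the two sides; the comparison is of electronic energies in the gas phase; the geometries come from B3LYP-D3(BJ)/def2-SVP and stay the same at both levels.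

This step's reaction energy reads 22.9 kcal/mol at M06-2X/def2-TZVP and 25.1 kcal/mol at ωB97M-V/def2-TZVP; the shift is +2.2 kcal/mol.

In this class, with 54 steps counted, the median shift is +1.3 kcal/mol and eight of ten fall between +0.9 kcal/mol and +2.4 kcal/mol; among those counted, this step lies inside that span.

Given a further step of the class, add 1.3 kcal/mol to its reaction energy at M06-2X/def2-TZVP to estimate the one at ωB97M-V/def2-TZVP, allowing 1.1 kcal/mol, as far as that span reaches from the median; such a margin covers the move from one level to the other and says nothing of the error left at the second.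

This step by the rule: 22.9 kcal/mol plus 1.3 kcal/mol comes to 24.2 kcal/mol, against 25.1 kcal/mol at ωB97M-V/def2-TZVP; the two values lie 0.9 kcal/mol apart, inside the margin.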